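`C[CH:1]=[N+:4]=[N-:6].C/[CH:3]=[N:9]/c1ccc([N+](=O)[O-])cc1`

Two bonds have to be made at this board, C1-C3 and N6-N9. Two drawn double bonds have to give way as well: C1-N4 drops to a single bond, and C3-N9 drops to a single bond. We write the whole reaction out with its labels: `C[CH:1]=[N+:4]=[N-:6].C/[CH:3]=[N:9]/c1ccc([N+](=O)[O-])cc1>>C[C@@H:1]1[N:4]=[N:6][N:9](c2ccc([N+](=O)[O-])cc2)[C@@H:3]1C`. As drawn, from left to right, this step is a 1,3-dipolar cycloaddition of a diazo compound to an imine.

Let us read the left side slowly. The diazo compound `C[CH:1]=[N+:4]=[N-:6]` carries a methyl group and a hydrogen on C1, and a chain runs from C1 through N4 to N6, with a formal positive charge on N4 and a formal negative charge on N6. The imine `C/[CH:3]=[N:9]/c1ccc([N+](=O)[O-])cc1` has a methyl group and a hydrogen on C3, and its nitrogen N9 bears the nitrophenyl ring. On the right, `C[C@@H:1]1[N:4]=[N:6][N:9](c2ccc([N+](=O)[O-])cc2)[C@@H:3]1C` holds a ring of five atoms. Walking round that ring we meet C1, N4, N6, N9 and C3, and then C1 again. The formal charges of N4 and N6 are gone in that drawing, and N9 now has three neighbours: N6, C3 and a carbon of the nitrophenyl ring.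

The two ends of the drawing are clear, and what lies between them is open. We want the height of the path, the place of its summit, and the order in which the two new bonds arrive. Two conventions go on the board as we begin. Energies are given in electronic energy at B3LYP-D3(BJ)/def2-SVP in the gas phase and a barrier is counted from the complex of the two partners, unless something else is named. The bond orders are of Wiberg's kind, in the IAO basis and the charges are IAO charges.

We follow the path from the reactant end, with our eyes on C1-C3 and N6-N9. Where does the transition state lie? The transition state lies at 34% of the stretch of the path in which the bonds change. How high does it stand? The calculation gives a barrier of 18.4 kcal/mol at B3LYP-D3(BJ)/def2-SVP in the gas phase, in electronic energy, above the complex of the two partners. Beside it stands a barrier of 19.8 kcal/mol at ωB97M-V/def2-TZVP//B3LYP-D3(BJ)/def2-SVP in the gas phase, in electronic energy, above the complex of the two partners.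

At the saddle point we look at C1-C3 and N6-N9, and there we find that the point at 34% of the stretch of the path in which the bonds change has an electronic energy at B3LYP-D3(BJ)/def2-SVP in the gas phase of 18.4 kcal/mol above the complex of the two partners, with 2.03 Å for C1-C3 (bond order 0.47), 2.38 Å for N6-N9 (0.22). Is that saddle point early or late? Early or late is judged here by the bond orders: on average the two forming bonds have come 34% of their way at the transition state (early under 40%, late over 60%), which makes it early; the place on the way, in per cent of the stretch, is a second measure.

Do C1-C3 and N6-N9 change together or one after the other? Along the path N6-N9 lags behind C1-C3. Taking the two bonds separately, C1-C3 reaches half of its change at 34% of the stretch of the path in which the bonds change, and N6-N9 reaches half of its change at 63% of that stretch. The path has a single stage.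

We go on along the path and look at N6-N9 and C1-C3 once more, and in the calculation the point at 98% of the stretch of the path in which the bonds change has an electronic energy at B3LYP-D3(BJ)/def2-SVP in the gas phase of 8.8 kcal/mol below the complex of the two partners, with 1.53 Å for C1-C3 (bond order 0.98), 1.45 Å for N6-N9 (1.00). The point at 98% of that stretch is not the path's end: its energy stands 11.9 kcal/mol above the minimum at the product end of the path. The step as a whole has a reaction energy of -20.7 kcal/mol at B3LYP-D3(BJ)/def2-SVP in the gas phase, in electronic energy, between the minima at the two ends of the path.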